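How high is the barrier of this step, when one and the same saddle point can be quoted as several different numbers?

Let us begin with what the drawing shows: `C1CC[S:6]CC1.C=C[CH2:9][Br:2]>>C=C[CH2:9][S+:6]1CCCCC1.[Br-:2]`. On the left, S6 sits in a saturated six-membered ring, bonded to two ring carbons. In the other molecule, C9 is a methylene carbon that carries Br2 and a vinyl group. On the right, S6 bears a formal positive charge and is bonded to three carbons, and Br2 stands alone as an anion. So S6-C9 forms and C9-Br2 breaks.

The step drawn here, read from left to right, is a bimolecular alkylation of a sulfide by an alkyl halide to a sulfonium salt.

Now let us hear what one would expect from these structures alone. The forecaster reasoned that the ring sulfur would attack as a soft and polarizable nucleophile with free lone pairs. It reasoned that the primary carbon C9 would offer an open back-side approach. The vinyl group next to C9 was expected to share the positive charge developing there. Bromide should be a good leaving group once the polar medium takes it up. The forecaster concluded that these features would all ease the barrier.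

The forecaster argued that the neutral reactants would have to pay for separating charge. It reasoned that a strong carbon-bromine bond would give way to a weaker bond to a positive sulfur, a mistaken premise, since this allylic carbon-bromine bond is weak and probably no stronger than the new bond. The continuum should stabilise both ions in return. The forecaster concluded that the products would lie below the reactants.

Before any number, here are the ground rules: unless something else is named, an energy here is an electronic energy at ωB97M-V/def2-TZVP on geometries from B3LYP-D3(BJ)/ma-def2-SVP (with p functions on hydrogen) in a conductor-like polarizable continuum model of acetonitrile, and a barrier is counted from the separated molecules; the geometries were optimised in that medium too. The calculation finds a barrier of 14.2 kcal/mol in electronic energy above the separated molecules at ωB97M-V/def2-TZVP//B3LYP-D3(BJ)/ma-def2-SVP (with p functions on hydrogen) in a conductor-like polarizable continuum model of acetonitrile. The blind forecast of 17.0 kcal/mol for the barrier in electronic energy above the separated molecules at ωB97M-V/def2-TZVP//B3LYP-D3(BJ)/ma-def2-SVP (with p functions on hydrogen) in a conductor-like polarizable continuum model of acetonitrile was 2.8 kcal/mol too high.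

That is one number, and your question asks about the others. The same saddle point stands behind each value that comes now, and the first choice hidden in the word barrier is the kind of energy. Zero-point energy is the vibrational energy that a molecule retains even at absolute zero. With that term included, the saddle point stands at a barrier of 14.5 kcal/mol in electronic energy with zero-point energy above the separated molecules at ωB97M-V/def2-TZVP//B3LYP-D3(BJ)/ma-def2-SVP (with p functions on hydrogen) in a conductor-like polarizable continuum model of acetonitrile. Enthalpy comes next, with a barrier of 14.8 kcal/mol in enthalpy above the separated molecules at ωB97M-V/def2-TZVP//B3LYP-D3(BJ)/ma-def2-SVP (with p functions on hydrogen) in a conductor-like polarizable continuum model of acetonitrile. The free energy brings a barrier of 25.2 kcal/mol in free energy (harmonic, 1 atm) above the separated molecules at ωB97M-V/def2-TZVP//B3LYP-D3(BJ)/ma-def2-SVP (with p functions on hydrogen) in a conductor-like polarizable continuum model of acetonitrile. Going from electronic energy to free energy (harmonic, 1 atm) at B3LYP-D3(BJ)/ma-def2-SVP (with p functions on hydrogen) in a conductor-like polarizable continuum model of acetonitrile raises the barrier, counted from the separated molecules, by 11.0 kcal/mol.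

Two further choices remain within the free energy. The treatment of the low modes leads to a barrier of 26.6 kcal/mol in free energy (low modes after Grimme, 1 atm) above the separated molecules at ωB97M-V/def2-TZVP//B3LYP-D3(BJ)/ma-def2-SVP (with p functions on hydrogen) in a conductor-like polarizable continuum model of acetonitrile. The standard state is the other choice, and it leads to a barrier of 23.3 kcal/mol in free energy (harmonic, 1 M) above the separated molecules at ωB97M-V/def2-TZVP//B3LYP-D3(BJ)/ma-def2-SVP (with p functions on hydrogen) in a conductor-like polarizable continuum model of acetonitrile. With both choices in place, the calculation arrives at a barrier of 24.7 kcal/mol in free energy (low modes after Grimme, 1 M) above the separated molecules at ωB97M-V/def2-TZVP//B3LYP-D3(BJ)/ma-def2-SVP (with p functions on hydrogen) in a conductor-like polarizable continuum model of acetonitrile.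

Now keep the geometries fixed and change only the method that supplies the energy. The barrier in electronic energy above the separated molecules in a conductor-like polarizable continuum model of acetonitrile, always with the saddle point and the minima on both sides as optimised at B3LYP-D3(BJ)/ma-def2-SVP (with p functions on hydrogen), comes to 5.3 kcal/mol at B3LYP-D3(BJ)/ma-def2-SVP (with p functions on hydrogen), 6.2 kcal/mol at B3LYP-D3(BJ)/def2-TZVP, 14.3 kcal/mol at M06-2X/def2-TZVP, 10.2 kcal/mol at PBE0-D3(BJ)/def2-TZVP and 14.2 kcal/mol at ωB97M-V/def2-TZVP.

Where does the step lead? The path shows a -11.3 kcal/mol reaction energy in electronic energy between the minima at the two ends of the path at ωB97M-V/def2-TZVP//B3LYP-D3(BJ)/ma-def2-SVP (with p functions on hydrogen) in a conductor-like polarizable continuum model of acetonitrile. A second reading is a -11.3 kcal/mol reaction energy in electronic energy between the minima at the two ends of the path at B3LYP-D3(BJ)/ma-def2-SVP (with p functions on hydrogen) in a conductor-like polarizable continuum model of acetonitrile. The step closes on a -8.2 kcal/mol reaction energy in electronic energy between the separate, relaxed molecules of the two sides at ωB97M-V/def2-TZVP//B3LYP-D3(BJ)/ma-def2-SVP (with p functions on hydrogen) in a conductor-like polarizable continuum model of acetonitrile. The blind forecast of -4.0 kcal/mol for the reaction energy in electronic energy between the separate, relaxed molecules of the two sides at ωB97M-V/def2-TZVP//B3LYP-D3(BJ)/ma-def2-SVP (with p functions on hydrogen) in a conductor-like polarizable continuum model of acetonitrile was 4.2 kcal/mol too high.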